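At the reactant end of the path, every bond of the two molecules stands as drawn in the starting structures. The reaction as drawn is `COC(=O)[c:8]1c(=O)o[cH:7][cH:2][cH:6]1.c1csc([CH:3]=[CH2:9])n1>>COC(=O)[C@@:8]12C(=O)O[C@@H:7]([CH:2]=[CH:6]1)[CH2:9][C@H:3]2c1nccs1`. As drawn, from left to right, this step is a Diels-Alder reaction of a 2-pyrone with an alkene. One partner is a six-membered lactone ring: a ring oxygen and a carbonyl carbon joined to each other, and four further ring carbons that link them as a chain. That chain runs C8, C6, C2, C7, and its drawn bonds alternate: C8-C6 is double, C6-C2 is single, C2-C7 is double. C8 and C7 are the two ends of the chain, and they are the carbons that take up new partners. C8 is bonded to the lactone carbonyl carbon and also bears a methyl ester group, so it carries no hydrogen. C7 is bonded to the ring oxygen and carries one hydrogen. The inner carbons C6 and C2 each carry one hydrogen. The other partner is a thiazole ring with a vinyl group on the ring carbon that lies between sulfur and nitrogen. C3 is the vinyl carbon attached to that ring and carries one hydrogen; C9 is the methylene end and bears no substituent.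

Two bonds form, C8-C3 and C7-C9. The ester-bearing end of the chain thus meets the vinyl carbon that bears the thiazole ring, and the oxygen-bearing end meets the methylene end. As drawn, no bond breaks. C3-C9 drops to a single bond, C8-C6 drops to a single bond, and C2-C7 drops to a single bond, while C6-C2 rises to a double bond. In the product, C8 and C7 are bridgeheads joined by three bridges of two atoms each: the lactone carbonyl carbon with the ring oxygen, the alkene carbons C6 and C2, and the saturated pair C3 and C9. C8 keeps the methyl ester group and now stands next to C3, which keeps the thiazole ring. The drawn product fixes the configuration at C8, C7 and C3. Energies are electronic, at B3LYP-D3(BJ)/def2-SVP in the gas phase, counted from the complex of the two partners; how far a bond has come means the share made of its change in Wiberg bond order between the path's two ends. 19.2 kcal/mol up to the saddle point, -13.2 kcal/mol from end to end of the path. The saddle point has C8-C3 at 2.55 Å (bond order 0.21) and C7-C9 at 1.98 Å (bond order 0.51). On the mean the two forming bonds have come 37% of their way at the saddle point; the 32 steps of its class computed alike show a median of 40%, eight of ten between 37% and 42%: this step lies at the lower edge of that span, within a point of its end. These steps split at their median reaction energy, -13.6 kcal/mol: the more downhill half has its saddle points at a median of 40%, the other half at 42%: in this class the bonds have come less far at the saddle points of the more downhill steps; this step is of the less downhill half. Its class beside two others computed alike, in the order of their median reaction energies; each gives that median and the median of how far the bonds have come at the saddle points: an uncatalysed four-centre hydrosilylation of a carbonyl group, 32 steps: -36.1 kcal/mol, 42%; this step's class, 32 steps: -13.6 kcal/mol, 40%; a four-electron ring opening of a 1-azetine, 329 steps: -6.0 kcal/mol, 47%. In this step's class the bonds have come within 3 points of the class's median in eight of ten or more of the steps: so much to allow for on a next step of the class; less far the more downhill that next step is. With the geometries unchanged, a better level, ωB97M-V/def2-TZVP, gives this step a barrier of 23.2 kcal/mol and a reaction energy of -21.7 kcal/mol. At ωB97M-V/def2-TZVP the median reaction energy for this step's class would be about -21 kcal/mol in place of -13.6 kcal/mol.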